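Start at the reactant end of the path, before any bond has started to change. The step as drawn runs `CC(=O)O[C:2]1=[CH:8][CH2:3][S:4](=O)(=O)[C@@H:5]1C>>CC(=O)O/[C:2]([CH:8]=[CH2:3])=[CH:5]\C.O=[S:4]=O`.

The step drawn here, read from left to right, is a cheletropic loss of sulfur dioxide from a 3-sulfolene to a diene.

What is the molecule at this end of the path? It is a single five-membered ring, made of four carbons and one sulfur, in the order C2, C8, C3, S4, C5 and back to C2. One double bond stands in the ring, between C2 and C8. S4 carries two oxo oxygens, and its two remaining bonds go to C3 and C5.

What do the reacting atoms bear? C2 carries an acetate ester group, attached through the ester oxygen. C8 carries one hydrogen. C3 is a methylene carbon with two hydrogens. C5 carries one hydrogen and a methyl group, and it is the one stereocentre of the ring as drawn.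

So what stands at the two carbon ends of the sulfur? On one side, C3 is a methylene carbon whose neighbour C8 bears a hydrogen. On the other side, C5 bears the methyl group and its neighbour C2 bears the ester group.

Which bonds break? Two do, both at sulfur: C3-S4 breaks and C5-S4 breaks. S4 leaves with its two oxygens as sulfur dioxide, `O=S=O`.

Does any new bond form between atoms that were apart? None does. The chain of C3, C8, C2 and C5 is already joined in the ring, and it stays joined in this step.

What happens along that chain of four carbons? Its bonds are rearranged in the same step. C3-C8 rises to a double bond. C2-C5 rises to a double bond. C8-C2 drops to a single bond.

What is left at the product end? The open diene `CC(=O)O/[C:2]([CH:8]=[CH2:3])=[CH:5]\C`. C3 is its methylene end. C2 keeps the ester group, and C5 keeps the methyl group and its hydrogen. C5 is now a doubly bonded carbon, and the stereocentre of the ring is gone.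

Energies are electronic, at B3LYP-D3(BJ)/def2-SVP in the gas phase, counted from the minimum at the reactant end of the path; how far a bond has come means the share made of its change in Wiberg bond order between the path's two ends.

18.9 kcal/mol up to the saddle point, +1.3 kcal/mol from end to end of the path.

The saddle point has C3-S4 at 2.40 Å (bond order 0.30) and C5-S4 at 2.21 Å (bond order 0.39).

The 408 steps of its class, computed alike, have a median of 54% for how far the two breaking bonds have come at the saddle point, and eight of ten lie between 50% and 58%; here it is 53% on the mean: this step lies inside that span.

Up to a reaction energy of +1.1 kcal/mol, their median, these steps make up the half with the lower reaction energies, with saddle points at a median of 54%; the other half at 55%: in this class the two halves do not part clearly; this step is of the half with the higher reaction energies.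

The 87 classes computed alike, cut in three by their median reaction energies: in the most downhill third (-107.9 kcal/mol to -31.5 kcal/mol) the classes' saddle points lie at a median of 27%, in the middle third at 39%, in the third at the uphill end (-9.5 kcal/mol to +39.7 kcal/mol) at 51%; this step's class, at +1.1 kcal/mol, is of the last third; for related steps textbooks know this direction, the more downhill the earlier the saddle point, as the Hammond postulate. With the geometries unchanged, a better level, ωB97M-V/def2-TZVP, gives this step a barrier of 32.4 kcal/mol and a reaction energy of +13.8 kcal/mol. At ωB97M-V/def2-TZVP the median reaction energy for this step's class would be about +14 kcal/mol in place of +1.1 kcal/mol.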